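In the step `[H]/[N:4]=[CH:3]/C(=O)O.C[CH2:7][CH2:5][OH:1]>>[O:1]=[CH2:5].C[CH2:7][CH:3](C(=O)O)[NH2:4]`, two bonds have to be made, C7-C3 and H1-N4, and two have to be broken, C5-C7 and O1-H1. Read from the drawing, the ethyl group on C5 leaves that carbon and ends on C3, the carbon that carries the carboxylic acid group, while the hydroxyl hydrogen H1 leaves O1 and ends on N4. Two other bonds change in order: C5-O1 rises to a double bond, which gives the carbonyl group of formaldehyde, and C3-N4 drops to a single bond, which leaves an amino acid as the second product. All six changes belong to the same step. At its saddle point the reacting atoms form a ring of six atoms: O1, H1, N4, C3, C7 and C5. That saddle point and the minima on both sides were optimised at B3LYP-D3(BJ)/def2-SVP, and each other level named below is a single point on those geometries. How high does the saddle point stand above the separated molecules, what energy lies between the two sides of the step, and how far do these numbers differ from level to level?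

What follows is electronic energy at B3LYP-D3(BJ)/def2-SVP in the gas phase wherever nothing else is named, with each barrier counted from the separated molecules. The step comes out with a 53.5 kcal/mol barrier in electronic energy above the separated molecules at B3LYP-D3(BJ)/def2-SVP in the gas phase. The energy balance of its two sides is a reaction energy in electronic energy between the separate, relaxed molecules of the two sides at B3LYP-D3(BJ)/def2-SVP in the gas phase that comes to -6.1 kcal/mol.

Next comes a single point on those geometries, with a 65.8 kcal/mol barrier in electronic energy above the separated molecules at M06-2X/def2-TZVP//B3LYP-D3(BJ)/def2-SVP in the gas phase. The energy balance of the two sides here is a reaction energy in electronic energy between the separate, relaxed molecules of the two sides at M06-2X/def2-TZVP//B3LYP-D3(BJ)/def2-SVP in the gas phase that comes to -3.4 kcal/mol. What is the shift on the barrier? Set against B3LYP-D3(BJ)/def2-SVP, M06-2X/def2-TZVP//B3LYP-D3(BJ)/def2-SVP raises the barrier, counted from the separated molecules, by 12.4 kcal/mol, both in electronic energy in the gas phase.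

Last comes a single point on the same geometries, with a 67.4 kcal/mol barrier in electronic energy above the separated molecules at ωB97M-V/def2-TZVP//B3LYP-D3(BJ)/def2-SVP in the gas phase. The energy balance of its two sides is a reaction energy in electronic energy between the separate, relaxed molecules of the two sides at ωB97M-V/def2-TZVP//B3LYP-D3(BJ)/def2-SVP in the gas phase that comes to -4.6 kcal/mol. And what is the shift on the barrier for this level? Set against B3LYP-D3(BJ)/def2-SVP, ωB97M-V/def2-TZVP//B3LYP-D3(BJ)/def2-SVP raises the barrier, counted from the separated molecules, by 13.9 kcal/mol, both in electronic energy in the gas phase.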